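The forecaster reasoned that the step is a shift of the carboxyl carbon from the ring nitrogen to the neighbouring ring carbon. It reasoned that this carbon could be handed over through a bridged arrangement of three centres. The forecaster pictured the migrating carbon partly bonded to both of its partners at the transition state. It thought that nitrogen would release the carboxyl carbon reluctantly, so the breaking bond was expected to be only partly broken while the new bond is still long. Both bonds to the migrating carbon should then be stretched beyond normal single bonds, and the breaking one was expected to be the shorter of the two. The forecaster argued that several strong bonds would reorganise at once through a tight bridge. The barrier should for that reason be high, but the forecaster thought that the opening of the small ring would bring it down. The forecaster judged that a step releasing energy in this manner should have a central transition state.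

The drawn structures set the frame for the comparison. The reactant `C=[C:8]1[N:5]([C:1](=O)O)[CH:3]1C` is a ring of three atoms, N5, C3 and C8. N5 carries the carboxyl carbon C1, C3 carries a methyl group, and C8 carries a methylene group outside the ring. In the product `C=[C:8]=[N:5][CH:3](C)[C:1](=O)O` the ring is gone. Between the two pictures C3-C1 forms, C3-C8 breaks and N5-C1 breaks. N5-C8 rises to a double bond, so that C8 stands in the middle of two cumulated double bonds. The reacting atoms C1, C3, C8 and N5 make up a ring of four atoms at the transition state.

The RGD1 data set reports no path followed from this saddle point at a DFT level; it assigned the saddle point to this reaction with a trained classifier. The saddle point and the energies are the set's: electronic energies at B3LYP-D3/TZVP in the gas phase, each side as the set optimised it. Ours, at B3LYP-D3(BJ)/def2-SVP on the set's geometries, are the bond orders (Wiberg, IAO basis) and the IAO charges.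

At the saddle point the calculation gives lengths of 1.71 Å for C3-C1 and 1.55 Å for C3-C8 and 1.77 Å for N5-C1 at the transition state. The forecast that the breaking N5-C1 bond would be shorter than the forming C3-C1 bond does not hold. The bond orders for the two bonds to the migrating carbon come out as a bond order of 0.60 for C3-C1 and a bond order of 0.46 for N5-C1. The ring bond and its neighbour show a bond order of 0.77 for C3-C8 and a bond order of 1.36 for N5-C8. On how far each bond to C1 has come: C3-C1 has made 64% of its change in bond order, and N5-C1 has made 58% of its change in bond order. For the ring bond, C3-C8 has made 21% of its change in bond order. Set against the new bond, at the transition state, C3-C8 is less advanced than C3-C1. Over the whole set, on average the three forming and breaking bonds stand at 48% of their change in bond order at the transition state. The charges at the two ends of the breaking bond to nitrogen are -0.24 e on N5 and 0.56 e on C1.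

With the geometry described, the question becomes how high the saddle point stands. The calculation gives a barrier above the reactant that comes to 69.5 kcal/mol. For the step as a whole it gives a reaction energy of -11.1 kcal/mol. The back reaction faces a reverse barrier of 80.7 kcal/mol above the product.

The verdicts can now be given item by item. On the new bond to the carboxyl carbon: the blind forecast of 2.10 Å for C3-C1 at the transition state was 0.39 Å too long. On the bond that nitrogen gives up: the forecast of 1.90 Å for N5-C1 was 0.13 Å too long, which counts as a hit. On the position of the saddle point: the blind forecast that the transition state would be central holds: the saddle point is central. On the height of the step: the blind forecast of 38.0 kcal/mol for the barrier was 31.5 kcal/mol too low.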